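What number do I quote when someone asks for the barrier of this step?

Take the bonds to be made and broken first, labelled on the reaction as drawn: `C=C[C:2]#[N+:1][O-:3].O=C(C(F)(F)F)[C:8]1=[CH:6]CCC1>>C=C[C:2]1=[N:1][O:3][C@H:6]2CCC[C@@:8]12C(=O)C(F)(F)F`. Two bonds form, C2-C8 and O3-C6, and they close a new five-membered ring of C2, N1, O3, C6 and C8. No bond breaks outright. C8-C6 drops to a single bond, and C2-N1 drops to a double bond. As drawn, from left to right, this step is a 1,3-dipolar cycloaddition of a nitrile oxide to an alkene. C2 carries the vinyl group, and C8 carries the carbonyl group with its trifluoromethyl group.

Your question now splits in three. How high is the saddle point between these structures? In which kind of energy do we measure it? And from which starting point do we count?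

Let us fix one convention before any number: the level is ωB97M-V/def2-TZVP//B3LYP-D3(BJ)/def2-SVP in the gas phase, the energies are given in electronic energy and a barrier is counted from the separated molecules, unless something else is named. Start from the bare electronic energy, where the calculation gives the step an 8.9 kcal/mol barrier above the separated molecules, in electronic energy at ωB97M-V/def2-TZVP//B3LYP-D3(BJ)/def2-SVP in the gas phase.

Now walk through the kinds of energy, one at a time. Next comes a 10.0 kcal/mol barrier above the separated molecules, in electronic energy with zero-point energy at ωB97M-V/def2-TZVP//B3LYP-D3(BJ)/def2-SVP in the gas phase. The enthalpy of activation is the heat that has to go in at constant pressure to bring the starting molecules to the saddle point. For this step the value is a 9.4 kcal/mol barrier above the separated molecules, in enthalpy at ωB97M-V/def2-TZVP//B3LYP-D3(BJ)/def2-SVP in the gas phase. Free energy gives a 23.6 kcal/mol barrier above the separated molecules, in free energy (harmonic, 1 atm) at ωB97M-V/def2-TZVP//B3LYP-D3(BJ)/def2-SVP in the gas phase. The treatment of the low modes gives a 24.1 kcal/mol barrier above the separated molecules, in free energy (low modes after Grimme, 1 atm) at ωB97M-V/def2-TZVP//B3LYP-D3(BJ)/def2-SVP in the gas phase. Then the standard state changes, and the harmonic treatment comes out as a 21.7 kcal/mol barrier above the separated molecules, in free energy (harmonic, 1 M) at ωB97M-V/def2-TZVP//B3LYP-D3(BJ)/def2-SVP in the gas phase. The Grimme treatment, on the same standard state, comes out as a 22.2 kcal/mol barrier above the separated molecules, in free energy (low modes after Grimme, 1 M) at ωB97M-V/def2-TZVP//B3LYP-D3(BJ)/def2-SVP in the gas phase.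

So far every number has started from the separated molecules. The two partners also form a complex, and that gives us a second zero. Counted from it, the step has a 16.2 kcal/mol barrier above the complex of the two partners, in electronic energy at ωB97M-V/def2-TZVP//B3LYP-D3(BJ)/def2-SVP in the gas phase. Free energy with the Grimme treatment gives the same complex an 18.3 kcal/mol barrier above the complex of the two partners, in free energy (low modes after Grimme, 1 atm) at ωB97M-V/def2-TZVP//B3LYP-D3(BJ)/def2-SVP in the gas phase.

How far apart do the two zeros lie? Counted from the complex of the two partners the barrier in electronic energy at B3LYP-D3(BJ)/def2-SVP in the gas phase is 10.1 kcal/mol higher than counted from the separated molecules. Keep basis-set superposition in mind: with a double-zeta basis, partners that sit close use each other's basis functions, so the complex and the saddle point both come out a few kcal/mol too low relative to the separated molecules.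

Where does the step lead?

The step has a -38.2 kcal/mol reaction energy between the minima at the two ends of the path, in electronic energy at ωB97M-V/def2-TZVP//B3LYP-D3(BJ)/def2-SVP in the gas phase.

It also has a -28.8 kcal/mol reaction energy between the minima at the two ends of the path, in electronic energy at B3LYP-D3(BJ)/def2-SVP in the gas phase.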